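`Fc1ccc([C@@H:8]2[CH2:1][CH:9]=[N:3]2)cc1>>Fc1ccc(/[CH:8]=[N:3]/[CH:9]=[CH2:1])cc1`

`FC(F)(F)O[C@@H:8]1[CH2:1][CH:9]=[N:3]1>>FC(F)(F)O/[CH:8]=[N:3]/[CH:9]=[CH2:1]`

The two reactions drawn here belong to one class: read from left to right, each is a four-electron ring opening of a 1-azetine.

Both reactions start from the same four-membered ring, with one carbon-nitrogen double bond in it. In the 4-fluorophenyl member and the trifluoromethoxy member alike, the ring runs from C8, which bears a hydrogen and the varied group, to the methylene carbon C1, on to C9, across the double bond to N3, and back to C8. The change in the bonds is also the same in both. C1-C8 breaks and the ring opens. As drawn, no new bond forms between atoms that were unconnected. C1-C9 rises to a double bond, N3-C8 rises to a double bond, and C9-N3 drops to a single bond. The one thing changed is the group on C8. In the 4-fluorophenyl member it is a benzene ring with fluorine opposite the point of attachment, joined to C8 through carbon. In the trifluoromethoxy member it is an oxygen carrying a carbon with three fluorines, joined to C8 through that oxygen. Either way, the group sits directly on an atom that loses a bond. Each product is an open chain: a methylene end at C1, then C9, N3 and C8, with the group still on C8.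

Two barriers that lie 1.0 kcal/mol or less apart count as too close to call; the energies at both levels rest on the geometries optimised at B3LYP-D3(BJ)/def2-SVP; both members' barriers are counted from the reactant at its lowest located minimum; every barrier below is an electronic energy in the gas phase.

At B3LYP-D3(BJ)/def2-SVP the calculation gives 25.5 kcal/mol for the 4-fluorophenyl member and 25.5 kcal/mol for the trifluoromethoxy member: the two are the same to the tenth, too close to call.

The 4-fluorophenyl member comes to a barrier of 24.0 kcal/mol at B3LYP-D3(BJ)/def2-TZVP, the trifluoromethoxy member to one of 25.4 kcal/mol: the two lie 1.4 kcal/mol apart, and the 4-fluorophenyl member has the lower barrier.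

From B3LYP-D3(BJ)/def2-SVP to B3LYP-D3(BJ)/def2-TZVP the 4-fluorophenyl member's barrier moves by -1.5 kcal/mol and the trifluoromethoxy member's by -0.1 kcal/mol; the gap between the two, counted as the trifluoromethoxy member's barrier less the 4-fluorophenyl member's, changes from 0.0 kcal/mol to +1.4 kcal/mol, by 1.4 kcal/mol.

Among 399 counted pairs that 336 reactions of the class form, by size, the median move is 1.3 kcal/mol for a barrier and 0.3 kcal/mol for a gap, and eight gaps of ten move by 1.0 kcal/mol or less; of the 266 pairs whose gap is called at B3LYP-D3(BJ)/def2-SVP, the order at B3LYP-D3(BJ)/def2-TZVP is the same in 243, the reverse in none and too close to call in 23; the count takes in this pair too.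

Turning to a further pair of the class, the estimate of the gap at B3LYP-D3(BJ)/def2-TZVP is the gap at B3LYP-D3(BJ)/def2-SVP, to within 1.0 kcal/mol in eight cases of ten; a single barrier is another matter: its median move, 1.3 kcal/mol, is at least twice the gap's, 0.3 kcal/mol; none of these numbers says how accurate either level is.

Worked on this pair: a move of 1.4 kcal/mol, beyond the allowance of 1.0 kcal/mol; at B3LYP-D3(BJ)/def2-SVP the two are too close to call; at B3LYP-D3(BJ)/def2-TZVP the 4-fluorophenyl member has the lower barrier.

How often such an estimate holds was counted on some computed cases of the class; for further cases it may hold less often.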